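`FC(F)(F)[C:1]#[N+:2][O-:8].c1coc([CH:4]=[O:9])n1`

Can you find the two bonds to make, C1-O9 and O8-C4, and is any bond to be broken? Start from the drawing: `FC(F)(F)[C:1]#[N+:2][O-:8].c1coc([CH:4]=[O:9])n1>>FC(F)(F)[C:1]1=[N:2][O:8][C@@H:4](c2ncco2)[O:9]1`. As drawn, from left to right, this step is a 1,3-dipolar cycloaddition of a nitrile oxide to a carbonyl group.

What do you have on the left? The nitrile oxide carries a trifluoromethyl group on C1, and C1 is joined by a triple bond to N2, which bears the formal plus charge, while O8 on N2 bears the formal minus charge. The partner is an aldehyde: C4 carries one hydrogen, a double bond to O9, and an oxazole ring, attached at the ring carbon that stands between the ring oxygen and the ring nitrogen. C1-O9 is the new bond from the nitrile carbon to the carbonyl oxygen, and O8-C4 is the new bond from the oxide oxygen to the carbonyl carbon. No bond breaks: O9-C4 drops to a single bond, and C1-N2 is drawn triple on the left and double on the right. What do you get? A five-membered ring of C1, N2, O8, C4 and O9, with no formal charge on any atom. C4 now holds O8, O9, hydrogen and the oxazole ring, and the product is drawn with one defined configuration at that carbon.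

Nothing was optimised in a solvent model: the gas-phase geometries are kept, and the energy in such a model is computed on them as they are; each barrier stands above the separated molecules; all barriers rest on electronic energies from B3LYP-D3(BJ)/def2-SVP. The barrier of this step is 11.3 kcal/mol in the gas phase, 13.5 kcal/mol in a conductor-like polarizable continuum model of acetonitrile; the shift with the change of medium is +2.2 kcal/mol. Looking at all 72 counted steps of this class, the barrier shifts by a median of +2.8 kcal/mol, in eight of ten steps by +2.3 kcal/mol to +3.5 kcal/mol; this step, itself counted, lies below that span. Where a further step of this class comes in, to get the barrier in the conductor-like model of acetonitrile, add 2.8 kcal/mol to the one in the gas phase; the margin that goes with the estimate is 0.7 kcal/mol, the farthest that the span runs from its median; such a margin leaves the continuum model's own error aside. For the step at hand, 11.3 kcal/mol plus 2.8 kcal/mol gives 14.1 kcal/mol, beside 13.5 kcal/mol computed in the conductor-like model of acetonitrile, so that 0.6 kcal/mol lies between the two, inside the margin; the barrier in the gas phase, left as it is, lies 2.2 kcal/mol from the value computed in the conductor-like model of acetonitrile; the margin goes by the span's longer side, so a step past the end that lies nearer the median may still be inside it.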